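Notes to self: in `COc1ccc(C2([S@H+:5][SiH2-:4])CC2)cc1>>COc1ccc(C2([S:5][SiH3:4])CC2)cc1`, Si4-H5 forms and S5-H5 breaks. Read the left side with care. S5 carries a formal plus charge and three bonds: to H5, to Si4 and to a carbon of the three-membered ring. Si4 carries a formal minus charge and two hydrogens of its own. That ring carbon also bears the para-methoxyphenyl group, and none of the bonds at that end is on the list of changes. On the right, the former H5 sits on Si4, which now has three hydrogens, and both formal charges are gone.

The step drawn here, read from left to right, is a shift of a hydrogen from sulfur to silicon in the Lewis adduct of a silylene with a single thiol molecule, the second half of the insertion into the S-H bond, computed in the gas phase.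

The saddle point and the minima on both sides were optimised at B3LYP-D3(BJ)/def2-SVP in gas phase, and every other level here is a single point on those structures. Two questions are open. How high is the barrier for moving H5 across to Si4? How far does that number differ from level to level?

One convention to keep in mind: the level is B3LYP-D3(BJ)/def2-SVP in the gas phase, the energies are given in electronic energy and a barrier is counted from the reactant at its lowest located minimum, unless something else is named. The level of the optimisation comes to a barrier that comes to 15.9 kcal/mol above the reactant at its lowest located minimum, in electronic energy at B3LYP-D3(BJ)/def2-SVP in the gas phase. Changing just the basis set brings a barrier that comes to 17.3 kcal/mol above the reactant at its lowest located minimum, in electronic energy at B3LYP-D3(BJ)/def2-TZVP//B3LYP-D3(BJ)/def2-SVP in the gas phase. Going back to the original basis set and changing the functional brings a barrier that comes to 15.8 kcal/mol above the reactant at its lowest located minimum, in electronic energy at PBE0-D3(BJ)/def2-SVP//B3LYP-D3(BJ)/def2-SVP in the gas phase. The next single point has a functional and a basis set of its own, and it comes to a barrier that comes to 18.3 kcal/mol above the reactant at its lowest located minimum, in electronic energy at M06-2X/6-311+G(d,p)//B3LYP-D3(BJ)/def2-SVP in the gas phase. The last one, again with its own pair, comes to a barrier that comes to 20.1 kcal/mol above the reactant at its lowest located minimum, in electronic energy at ωB97M-V/def2-TZVP//B3LYP-D3(BJ)/def2-SVP in the gas phase.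

Now the two ends of the path, `COc1ccc(C2([SH+][SiH2-])CC2)cc1` and `COc1ccc(C2(S[SiH3])CC2)cc1`. In the same sequence of levels, I note a reaction energy of -43.6 kcal/mol between the reactant and the product, each at its lowest located minimum, in electronic energy at B3LYP-D3(BJ)/def2-SVP in the gas phase. Then comes a reaction energy of -43.8 kcal/mol between the reactant and the product, each at its lowest located minimum, in electronic energy at B3LYP-D3(BJ)/def2-TZVP//B3LYP-D3(BJ)/def2-SVP in the gas phase. The third entry is a reaction energy of -44.3 kcal/mol between the reactant and the product, each at its lowest located minimum, in electronic energy at PBE0-D3(BJ)/def2-SVP//B3LYP-D3(BJ)/def2-SVP in the gas phase. The fourth is a reaction energy of -45.1 kcal/mol between the reactant and the product, each at its lowest located minimum, in electronic energy at M06-2X/6-311+G(d,p)//B3LYP-D3(BJ)/def2-SVP in the gas phase. The fifth is a reaction energy of -44.8 kcal/mol between the reactant and the product, each at its lowest located minimum, in electronic energy at ωB97M-V/def2-TZVP//B3LYP-D3(BJ)/def2-SVP in the gas phase.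

Back to the barrier, with each single point set beside the level of the optimisation, in the same sequence.

Set against B3LYP-D3(BJ)/def2-SVP, B3LYP-D3(BJ)/def2-TZVP//B3LYP-D3(BJ)/def2-SVP raises the barrier, counted from the reactant at its lowest located minimum, by 1.4 kcal/mol; both barriers are in electronic energy in the gas phase. Next, set against B3LYP-D3(BJ)/def2-SVP, PBE0-D3(BJ)/def2-SVP//B3LYP-D3(BJ)/def2-SVP moves the barrier, counted from the reactant at its lowest located minimum, by 0.1 kcal/mol: the two values count as about the same; both barriers are in electronic energy in the gas phase. Then, set against B3LYP-D3(BJ)/def2-SVP, M06-2X/6-311+G(d,p)//B3LYP-D3(BJ)/def2-SVP raises the barrier, counted from the reactant at its lowest located minimum, by 2.4 kcal/mol; both barriers are in electronic energy in the gas phase. And for the last single point, set against B3LYP-D3(BJ)/def2-SVP, ωB97M-V/def2-TZVP//B3LYP-D3(BJ)/def2-SVP raises the barrier, counted from the reactant at its lowest located minimum, by 4.2 kcal/mol; both barriers are in electronic energy in the gas phase.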